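Notes to self, this step: `C/[N:2]=[CH:9]/[C:1](Br)=[C:7](/C)[CH3:3]>>C[NH:2]/[CH:9]=[C:1](/Br)[C:7](C)=[CH2:3]`.

Start with what sits where on the left side. N2 carries a methyl group and is double-bonded to C9. C9 carries one hydrogen and is joined to C1, which bears the bromine. C1 is double-bonded to C7, and C7 carries two methyl groups. C3 is the carbon of one of them, and H3 sits on C3.

As drawn, from left to right, this step is a [1,5] sigmatropic shift of hydrogen from a methyl group, cis to the imine carbon and facing the lone pair of nitrogen, to the nitrogen of a 1-azadiene, giving a dienamine.

Reading across the two sides, H3-N2 forms and H3-C3 breaks. C3-C7 rises to a double bond, C7-C1 drops to a single bond, C1-C9 rises to a double bond, and C9-N2 drops to a single bond. The bromine stays on C1 throughout.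

Now the calculation. The saddle point and the minima on both sides were optimised at B3LYP-D3(BJ)/def2-SVP, and every other level below is a single point on those geometries. What do I want to keep from this? How high is the saddle point for taking H3 across from C3 to N2, what reaction energy stands beside it, and how far do these numbers differ from level to level?

Energies are given in electronic energy at B3LYP-D3(BJ)/def2-SVP in the gas phase and a barrier is counted from the reactant at its lowest located minimum, unless something else is named. The geometry's own level opens the list: the calculation gives a 25.7 kcal/mol barrier at B3LYP-D3(BJ)/def2-SVP in the gas phase, in electronic energy, above the reactant at its lowest located minimum. Beside it comes a reaction energy of 3.3 kcal/mol at B3LYP-D3(BJ)/def2-SVP in the gas phase, in electronic energy, between the reactant and the product, each at its lowest located minimum.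

Next in line is B3LYP/def2-SVP, which keeps the basis set of the geometry's level. This level's entry is a 26.1 kcal/mol barrier at B3LYP/def2-SVP//B3LYP-D3(BJ)/def2-SVP in the gas phase, in electronic energy, above the reactant at its lowest located minimum. Its partner is a reaction energy of 3.7 kcal/mol at B3LYP/def2-SVP//B3LYP-D3(BJ)/def2-SVP in the gas phase, in electronic energy, between the reactant and the product, each at its lowest located minimum. For the note on the shift: going from B3LYP-D3(BJ)/def2-SVP to B3LYP/def2-SVP//B3LYP-D3(BJ)/def2-SVP, in electronic energy in the gas phase, moves the barrier, counted from the reactant at its lowest located minimum, by 0.4 kcal/mol: the two values count as about the same.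

Now a change of basis set as well, with PBE0-D3(BJ)/def2-TZVP. Here the saddle point comes out as a 25.0 kcal/mol barrier at PBE0-D3(BJ)/def2-TZVP//B3LYP-D3(BJ)/def2-SVP in the gas phase, in electronic energy, above the reactant at its lowest located minimum, and the two ends of the step are separated by a reaction energy of 2.8 kcal/mol at PBE0-D3(BJ)/def2-TZVP//B3LYP-D3(BJ)/def2-SVP in the gas phase, in electronic energy, between the reactant and the product, each at its lowest located minimum. Going from B3LYP-D3(BJ)/def2-SVP to PBE0-D3(BJ)/def2-TZVP//B3LYP-D3(BJ)/def2-SVP, in electronic energy in the gas phase, moves the barrier, counted from the reactant at its lowest located minimum, by 0.7 kcal/mol: the two values count as about the same.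

Keeping that basis set, ωB97X-D/def2-TZVP is next. The entry for the saddle point is a 28.6 kcal/mol barrier at ωB97X-D/def2-TZVP//B3LYP-D3(BJ)/def2-SVP in the gas phase, in electronic energy, above the reactant at its lowest located minimum, and for the two ends it is a reaction energy of 2.9 kcal/mol at ωB97X-D/def2-TZVP//B3LYP-D3(BJ)/def2-SVP in the gas phase, in electronic energy, between the reactant and the product, each at its lowest located minimum. Going from B3LYP-D3(BJ)/def2-SVP to ωB97X-D/def2-TZVP//B3LYP-D3(BJ)/def2-SVP, in electronic energy in the gas phase, raises the barrier, counted from the reactant at its lowest located minimum, by 2.9 kcal/mol.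

The list closes with M06-2X/6-31G(d), which has a basis set of its own. Its entry for the saddle point is a 31.0 kcal/mol barrier at M06-2X/6-31G(d)//B3LYP-D3(BJ)/def2-SVP in the gas phase, in electronic energy, above the reactant at its lowest located minimum, and for the two ends it is a reaction energy of 6.1 kcal/mol at M06-2X/6-31G(d)//B3LYP-D3(BJ)/def2-SVP in the gas phase, in electronic energy, between the reactant and the product, each at its lowest located minimum. Going from B3LYP-D3(BJ)/def2-SVP to M06-2X/6-31G(d)//B3LYP-D3(BJ)/def2-SVP, in electronic energy in the gas phase, raises the barrier, counted from the reactant at its lowest located minimum, by 5.3 kcal/mol.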